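Let us begin with what the forecaster could see: the structures, the bonds that change, the level, the medium and the question. It could see no number from the calculation. We write the step on the board: `O=C[c:8]1[cH:1][cH:3]o[cH:6]1.FC[CH:2]=[O:5]>>O=C[C:8]1=[CH:1][C@@H:3]2O[C@H:6]1[O:5][C@H:2]2CF`. The step drawn here, read from left to right, is a hetero-Diels-Alder reaction of a diene with a heterodienophile. Partner A is `O=C[c:8]1[cH:1][cH:3]o[cH:6]1`, which bears C1, C3, C6 and C8, and partner B is `[O:5]=[CH:2]CF`, which bears C2 and O5.

Let us read the drawing together. Partner A is a five-membered ring with one oxygen, and C3 and C6 are the ring carbons joined to that oxygen. C8 carries the formyl group and stands next to C6, while C1 links C8 to C3. Partner B offers its carbonyl group, C2 and O5, with a fluoromethyl group on C2. Two bonds form, C3-C2 and C6-O5. C2-O5 drops to a single bond, C3-C1 and C8-C6 drop to single bonds, and C1-C8 rises to a double bond. The ring oxygen now bridges C3 and C6, and C3, C2, O5, C6, C8 and C1 make up a new six-membered ring.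

The forecaster judged this step demanding. It reasoned that the formyl group would leave partner A with little electron density to give. It reasoned that the carbonyl group of partner B should be a weak partner, with a strong and polarized double bond. It thought partner A would pay for sacrificing the electronic character of its ring, and that bringing two molecules together would carry a large entropy cost. The forecaster reasoned that all of this would add to the barrier in free energy. The forecaster expected the product to lie uphill or barely downhill of the starting molecules. That should push the transition state toward the product side, which would make it late. With the formyl group remote, C3 should be the more nucleophilic carbon, and C2 should be electrophilic. O5 should approach a C6 deactivated by the neighbouring formyl group. The forecaster expected a short distance for C3-C2 and a longer one for C6-O5.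

Now to the saddle point. The calculation locates it with a single imaginary frequency of 533i cm-1, and the path has a single stage. There the reacting atoms form a ring of six atoms, in the exo arrangement.

We begin with the carbon-carbon contact. The optimised structure has C3-C2 at 1.89 Å at the transition state. The forecast of 2.02 Å for C3-C2 came out 0.13 Å too long, which counts as a hit.

On the other side of the ring, the carbon-oxygen contact appears in the same structure as C6-O5 at 1.96 Å. The forecast of 2.28 Å for C6-O5 came out 0.32 Å too long.

For scale, we write beside these C3-C2 at 1.57 Å at the product end of the path and C6-O5 at 1.45 Å. Next comes the motion that carries the system across the saddle. C3-C2 makes up 59% of the stretching of the two forming bonds in the imaginary mode, and C6-O5 makes up 41% of the stretching of the two forming bonds in the imaginary mode.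

Now to the bonding itself. The charges are IAO charges and the bond orders are of Wiberg's kind, in the IAO basis, at B3LYP-D3(BJ)/def2-SVP. The two new contacts carry a C3-C2 bond order of 0.57 at the transition state and a C6-O5 bond order of 0.40. Around the ring of partner A we find a C1-C8 bond order of 1.52, a C3-C1 bond order of 1.22 and a C8-C6 bond order of 1.20. The carbonyl group of partner B has a C2-O5 bond order of 1.33.

How far have the two new bonds come? C3-C2 has covered 61% of the way to its product bond order, and C6-O5 has covered 43% of the way to its product bond order. On average the two forming bonds stand at 52% of their change in bond order. The blind forecast that the transition state would be late does not hold: the transition state is central.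

Which way do the electrons go at this point? Partner A has given up 0.27 e of charge at the transition state, and partner B has taken up 0.27 e of charge at the transition state. Turning to the frontier orbitals of the separate partners, the gap from the HOMO of partner A to the LUMO of partner B at B3LYP-D3(BJ)/def2-SVP, 5.7 eV, is smaller than the gap from the HOMO of partner B to the LUMO of partner A at B3LYP-D3(BJ)/def2-SVP, 6.0 eV.

Energies enter the board here. Energies are given in free energy (low modes after Grimme, 1 M) at ωB97M-V/def2-TZVP//B3LYP-D3(BJ)/def2-SVP in the gas phase and a barrier is counted from the separated molecules, unless something else is named. What does it cost to bend the two partners into the shape of the saddle point? The electronic distortion energy of partner B at B3LYP-D3(BJ)/def2-SVP in the gas phase, 19.2 kcal/mol, is smaller than that of partner A, 28.4 kcal/mol. The 28.4 kcal/mol of electronic energy to distort partner A, the 19.2 kcal/mol of electronic energy to distort partner B and the electronic interaction energy of -26.8 kcal/mol between them add up to the barrier of 20.8 kcal/mol in electronic energy above the separated molecules at B3LYP-D3(BJ)/def2-SVP in the gas phase.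

Comparing the two sides of the step, the calculation has a reaction energy of 15.2 kcal/mol between the separate, relaxed molecules of the two sides, in free energy (low modes after Grimme, 1 M) at ωB97M-V/def2-TZVP//B3LYP-D3(BJ)/def2-SVP in the gas phase.

That leaves the height of the climb itself. On the geometries optimised at B3LYP-D3(BJ)/def2-SVP, the saddle point's and those of the minima on both sides, the barrier in free energy (low modes after Grimme, 1 M) above the separated molecules in the gas phase comes to 34.7 kcal/mol at B3LYP-D3(BJ)/def2-SVP, 36.2 kcal/mol at M06-2X/6-311+G(d,p), 37.6 kcal/mol at M06-2X/def2-TZVP, 38.2 kcal/mol at ωB97X-D/6-311+G(d,p) and 36.7 kcal/mol at ωB97M-V/def2-TZVP. The blind forecast of 37.0 kcal/mol for the barrier in free energy (low modes after Grimme, 1 M) above the separated molecules at ωB97M-V/def2-TZVP//B3LYP-D3(BJ)/def2-SVP in the gas phase came out 0.3 kcal/mol too high, which counts as a hit.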